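On seeing `C[CH:6](O)[CH:2](N)[CH2:5][OH:4]>>C[CH:6](O)[CH2:5][CH:2](N)[OH:4]`, the thought that comes at once is of an exchange of partners. On the left O4 sits on C5 and C6 sits on C2; on the right O4 sits on C2 and C6 sits on C5. The bonds C6-C5 and C2-O4 form. The bonds C6-C2 and C5-O4 break. C2 and C5 are neighbours on both sides of the arrow. The amino group stays on C2, and the methyl group and the hydroxyl group stay on C6.

What kind of motion would this be? The forecaster reasoned that both shifts run in a single motion through an arrangement of four centres. It pictured O4 and C6 as each bridging the two adjacent carbons.

How high would the barrier be? The forecaster argued that such a double migration is forbidden in the simple orbital picture. It expected the barrier of an uncatalysed shift of this type, since it saw no cation or metal to assist.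

How would the saddle point look? The forecaster judged it central, with each migrating group between its origin and its destination.

How long would the breaking bonds be? The forecaster reasoned that a bridging oxygen sits fairly tight, and it expected a stretched C5-O4 on that account. It thought that a bridging alkyl carbon spans the two centres at a greater distance, so C6-C2 should end up somewhat longer.

What does the calculation locate? It finds a saddle point with a single imaginary frequency of 854i cm-1, and there the reacting atoms form a ring of four atoms.

How far has C6 moved off C2? The path opens with a C6-C2 distance of 1.54 Å at the reactant end of the path, and the saddle point has a C6-C2 distance of 2.33 Å at the transition state. The forecast of 2.15 Å for C6-C2 came out 0.18 Å too short.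

And O4 on C5? The optimised structures have a C5-O4 distance of 1.41 Å at the reactant end of the path, then a C5-O4 distance of 2.03 Å at the transition state. The forecast of 1.98 Å for C5-O4 came out 0.05 Å too short, which counts as a hit.

How close are the new partners? The saddle point holds a C6-C5 distance of 2.15 Å and a C2-O4 distance of 2.26 Å. The path ends with a C6-C5 distance of 1.54 Å at the product end of the path and a C2-O4 distance of 1.42 Å.

Which bonds carry the imaginary mode? C5-O4 makes up 36% of the stretching of the four forming and breaking bonds in the imaginary mode, and C6-C5 makes up 35% of the stretching of the four forming and breaking bonds in the imaginary mode. Of the remaining two, C6-C2 makes up 16% of the stretching of the four forming and breaking bonds in the imaginary mode, and C2-O4 makes up 12% of the stretching of the four forming and breaking bonds in the imaginary mode.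

What does the step cost? Energies are given in electronic energy at ωB97M-V/def2-TZVP//B3LYP-D3(BJ)/def2-SVP in the gas phase, unless something else is named, and a barrier is counted from the minimum at the reactant end of the path. The step as a whole carries a -8.6 kcal/mol reaction energy in electronic energy between the minima at the two ends of the path at ωB97M-V/def2-TZVP//B3LYP-D3(BJ)/def2-SVP in the gas phase. The climb to the saddle point is a 98.0 kcal/mol barrier in electronic energy above the minimum at the reactant end of the path at ωB97M-V/def2-TZVP//B3LYP-D3(BJ)/def2-SVP in the gas phase. The blind forecast of 62.0 kcal/mol for the barrier in electronic energy above the minimum at the reactant end of the path at ωB97M-V/def2-TZVP//B3LYP-D3(BJ)/def2-SVP in the gas phase came out 36.0 kcal/mol too low.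

Where does the charge go on the way up? The charges are IAO charges and the bond orders are of Wiberg's kind, in the IAO basis, at B3LYP-D3(BJ)/def2-SVP. The oxygen carries -0.53 e on O4 at the reactant end of the path, then -0.79 e on O4 at the transition state. Its old partner has -0.04 e on C5 at the reactant end of the path, then -0.14 e on C5 at the transition state. The migrating carbon has 0.11 e on C6 at the reactant end of the path, then 0.01 e on C6 at the transition state. Its old partner has -0.02 e on C2 at the reactant end of the path, then 0.11 e on C2 at the transition state.

How far has each bond come at the saddle point? The breaking pair shows C6-C2 with a bond order of 0.23 and C5-O4 with a bond order of 0.31. The forming pair shows C6-C5 with a bond order of 0.35 and C2-O4 with a bond order of 0.20. On the breaking side, C6-C2 has covered 76% of the way to its product bond order, and C5-O4 has covered 70% of the way to its product bond order. On the forming side, C6-C5 has covered 35% of the way to its product bond order, and C2-O4 has covered 18% of the way to its product bond order.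

What does that make of the saddle point as a whole? The four forming and breaking bonds have made 50% of their change in bond order on average. The blind forecast that the transition state would be central holds: this is a central transition state.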